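Which bonds change in the step `[CH:4]#[N+:7][NH-:3].C/[CH:5]=[CH:2]/C>>C[C@@H:5]1[CH:4]=[N:7][NH:3][C@H:2]1C`, and what does the step come to in energy? On the left, `[CH:4]#[N+:7][NH-:3]` has one hydrogen on C4 and one on N3, with a formal plus charge on N7 and a formal minus charge on N3. Its partner `C/[CH:5]=[CH:2]/C` carries one methyl group and one hydrogen on each of C5 and C2, and the two methyl groups stand trans across the double bond. As drawn, from left to right, this step is a 1,3-dipolar cycloaddition of a nitrile imine to an alkene. The two molecules become one: `C[C@@H:5]1[CH:4]=[N:7][NH:3][C@H:2]1C` is a neutral five-membered ring of three carbons and two nitrogens. On the product side, C4-C5 is a new bond and N3-C2 is a new bond. The triple bond C4-N7 drops to a double bond, and C5-C2 drops to a single bond. The formal charges on N7 and N3 are gone. C5 and C2 are now stereocentres, each bearing its methyl group. A reaction energy here is the product side's energy less the reactant side's, taken between the separate, relaxed molecules of the two sides; energies, geometries and harmonic frequencies alike come from B3LYP-D3(BJ)/def2-SVP, gas phase; the class is one in which two molecules become one; 298.15 K, every species an ideal gas at 1 atm. This step's reaction energy: -62.3 kcal/mol in electronic energy, -43.8 kcal/mol in free energy; the correction is +18.5 kcal/mol. The entropy term alone comes to +13.9 kcal/mol: the product is one molecule where two moved and turned freely, and that motion is now vibration; the rest of the correction, +4.6 kcal/mol, is zero-point energy and thermal enthalpy. Whatever the class, over 22,021 computed steps in which two molecules become one, the largest with 28 non-hydrogen atoms, the corrections centre on a median of +18.1 kcal/mol, with four in five between +16.1 kcal/mol and +19.7 kcal/mol; without a class to go by, the estimate is the electronic reaction energy plus 18.1 kcal/mol, give or take 2.0 kcal/mol. The margin is too narrow for some kinds of joining, though, whose correction is only about 15 kcal/mol. Narrowed to this class (324 counted steps) the median correction is +19.0 kcal/mol and four in five fall between +18.1 kcal/mol and +20.4 kcal/mol; this step's own correction lies inside that range. For a further step of the class: add 19.0 kcal/mol to its electronic reaction energy to obtain the one in free energy; margin 1.4 kcal/mol, that range's farthest reach from its median; such a margin covers the correction alone and says nothing of how accurate either reaction energy is. Worked on this step, the rule by the count of molecules gives -44.2 kcal/mol; computed: -43.8 kcal/mol; 0.4 kcal/mol apart, inside the count's margin of 2.0 kcal/mol. By the class's median, -62.3 kcal/mol plus 19.0 kcal/mol, the estimate for this step is -43.3 kcal/mol: a gap of 0.5 kcal/mol to the computed -43.8 kcal/mol, inside the class's margin of 1.4 kcal/mol; on this step the rule by the count of molecules is the closer of the two.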